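Seeing the two molecules side by side, the forecaster thought of a ring closure in which the three-atom unit of the smaller molecule adds across the end alkene of the allyl group. The maleimide ring was expected to stay out of it as a spectator. The reaction as drawn is `C[C:2]#[N+:6][O-:8].O=C1C=CC(=O)N1C[CH:7]=[CH2:3]>>C[C:2]1=[N:6][O:8][C@@H:7](CN2C(=O)C=CC2=O)[CH2:3]1`. Reading the drawing, C2-C3 forms and O8-C7 forms, so a five-membered ring closes in the product, with the methylene group that carries the imide nitrogen attached to C7, next to the ring oxygen.

The forecaster reasoned that the group on C7 would do little to polarise the alkene, and that the methyl group on C2 would be only a mild donor. With neither partner activated, the forecaster expected the barrier of an ordinary, unactivated pair. It reasoned that the electronic part of that barrier would be topped up by the entropy cost of joining two molecules into one.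

On geometry, the forecaster expected the two new bonds to be unequal at the transition state. It thought that the carbon-carbon contact would be the shorter one, since it assumed the end carbon of the alkene to be easier to reach and mistook the carbon end of the three-atom unit for the keener nucleophile, which in a nitrile oxide like this one is the oxygen. The carbon-oxygen contact to the substituted carbon should then be the longer one. The forecaster judged that both distances would still be a good way from finished bonds, and it reasoned that a ring formation releasing energy should reach its saddle point before the skeletons had reorganised much. Its guess for the position of the transition state was therefore early.

Now to what the calculation gives. To fix names, partner A is `C[C:2]#[N+:6][O-:8]`, which bears C2, N6 and O8, and partner B is `[CH2:3]=[CH:7]CN1C(=O)C=CC1=O`, which bears C3 and C7. In the calculation the path runs in one stage, and the reacting atoms form a ring of five atoms at the saddle point.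

Geometry comes before energy. The optimised saddle point has C2-C3 at 2.14 Å at the transition state. The forecast of 2.20 Å for C2-C3 was 0.06 Å too long, which counts as a hit. For reference, the finished ring shows C2-C3 at 1.51 Å at the product end of the path.

The other new contact is the one to oxygen. The same structure has O8-C7 at 2.40 Å at the transition state. As to that distance, the forecast of 2.48 Å for O8-C7 was 0.08 Å too long, which counts as a hit. In the finished ring one finds O8-C7 at 1.45 Å at the product end of the path.

Distances are one way to look at a saddle point, and bond orders are another. A word on convention: the bond orders are of Wiberg's kind, in the IAO basis, at B3LYP-D3(BJ)/def2-SVP. By that count, C2-C3 has made 33% of its change in bond order at the transition state, and O8-C7 has made 23% of its change in bond order. Of the bonds already present in the two partners, the alkene shows a C3-C7 bond order of 1.64, and the three-atom unit shows a C2-N6 bond order of 2.11 and an N6-O8 bond order of 1.38. Across the two new bonds, on average the two forming bonds stand at 28% of their change in bond order. Regarding the position on the path, the blind forecast that the transition state would be early holds: the saddle point is early.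

What remains is the height of the climb. For the energies, barriers are counted from the separated molecules; unless something else is named they are given in free energy (harmonic, 1 atm), in the gas phase, at ωB97M-V/def2-TZVP//B3LYP-D3(BJ)/def2-SVP. A chemist planning this addition wants to know where the cost of reaching the saddle point sits, and the calculation splits it up: the 19.7 kcal/mol of electronic energy to distort partner A, the 5.2 kcal/mol of electronic energy to distort partner B and the electronic interaction energy of -18.7 kcal/mol between them add up to the barrier of 6.2 kcal/mol in electronic energy above the separated molecules at B3LYP-D3(BJ)/def2-SVP in the gas phase. The ring closure itself ends with a reaction energy in free energy (harmonic, 1 atm) between the separate, relaxed molecules of the two sides at ωB97M-V/def2-TZVP//B3LYP-D3(BJ)/def2-SVP in the gas phase that comes to -34.6 kcal/mol. For the climb the computed result is a barrier of 24.5 kcal/mol in free energy (harmonic, 1 atm) above the separated molecules at ωB97M-V/def2-TZVP//B3LYP-D3(BJ)/def2-SVP in the gas phase. The blind forecast of 24.0 kcal/mol for the barrier in free energy (harmonic, 1 atm) above the separated molecules at ωB97M-V/def2-TZVP//B3LYP-D3(BJ)/def2-SVP in the gas phase was 0.5 kcal/mol too low, which counts as a hit.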